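`C[C@:1]1(C2CCC2)[CH2:8][C:9](=O)[O:5]1`

A methyl group and a cyclobutyl group sit on C1 of the reactant in `C[C@:1]1(C2CCC2)[CH2:8][C:9](=O)[O:5]1>>C[C:1](C1CCC1)=[CH2:8].O=[C:9]=[O:5]`. As drawn, from left to right, this step is a loss of carbon dioxide from a beta-lactone ([2+2] cycloreversion to an alkene). The reactant is a four-membered ring of C1, C8, C9 and O5. Within that ring, C1 is a stereocentre that carries no hydrogen and is bonded to the ring oxygen O5 and to C8. C8 is a methylene carbon with two hydrogens and no other substituent, and its second ring neighbour is C9. C9 is the carbonyl carbon of the lactone, bonded to O5 and to an exocyclic oxygen. The C8-C9 bond breaks, and the C1-O5 bond breaks. C1-C8 rises to a double bond, which gives the alkene `[CH2:8]=[C:1](C)C1CCC1`, with C8 as its methylene end. The alkene has no stereocentre. O5-C9 rises to a double bond, which gives `O=[C:9]=[O:5]`, where C9 is bonded to O5 and to the oxygen of the former carbonyl group. A barrier is counted from the reactant at its lowest located minimum; one level serves throughout, B3LYP-D3(BJ)/def2-SVP, and the energies are electronic; every structure stays as optimised in the gas phase; a solvent model changes the energy alone. From the gas phase to a conductor-like polarizable continuum model of acetonitrile this step's barrier goes from 31.7 kcal/mol to 27.2 kcal/mol; that makes a shift of -4.5 kcal/mol. In the class as counted, 172 steps, the shift of the barrier has -4.1 kcal/mol as its median and -6.8 kcal/mol to -0.6 kcal/mol as the span of eight in ten; this step is one of the counted; it lies within that span. If a further step of this class is in question, to get the barrier in the conductor-like model of acetonitrile, take 4.1 kcal/mol off the one in the gas phase, plus or minus 3.5 kcal/mol, the farthest that the span runs from its median; that margin is on the change of medium alone; more than half of the median shift is margin here (3.5 kcal/mol of 4.1 kcal/mol): the direction carries to a further step, the size much less so. Taking this step as the case, 31.7 kcal/mol less 4.1 kcal/mol is 27.6 kcal/mol, and the calculation in the conductor-like model of acetonitrile has 27.2 kcal/mol, a distance of 0.4 kcal/mol, inside the margin; with nothing taken off the gap would be 4.5 kcal/mol.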